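Read the groups on the reacting atoms straight off the drawing: `COC[C:2](=O)[O:7]/[C:3](C)=[N:8]/C>>COC[C:2](=O)[N:8](C)[C:3](C)=[O:7]`. The step drawn here, read from left to right, is a Mumm rearrangement.

C3 carries a methyl group and stands in a double bond to N8, and N8 carries a methyl group of its own. The remaining bond of C3 is a single bond to O7, and O7 links C3 to C2. C2 is a carbonyl carbon: it holds a doubly bonded oxygen that carries no label and keeps that double bond on both sides of the arrow. The other substituent on C2 is a methylene carbon, and that methylene bears a methoxy group, so C2 carries a methoxymethyl group. No hydrogen sits on any of the four reacting atoms, no ring appears in the reactant as drawn, and no formal charge appears on either side. The two sides hold the same atoms: one molecule goes in, one comes out, and no partner takes part.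

C2, O7, C3 and N8 stand in a row in the reactant, and N8-C2 forms between the two ends of that row. O7-C2 breaks. C3-O7 rises to a double bond, and C3-N8 drops to a single bond. The product is `COC[C:2](=O)[N:8](C)[C:3](C)=[O:7]`: N8 now bears three carbon groups, namely its methyl group, an acetyl group made up of C3 and O7, and a methoxyacetyl group around C2.

Barriers from the reactant at its lowest located minimum, in electronic energy, in the gas phase, on geometries optimised at B3LYP-D3(BJ)/def2-SVP. Between B3LYP/def2-SVP and B3LYP-D3(BJ)/def2-SVP this step's barrier moves by -0.9 kcal/mol: from 17.6 kcal/mol to 16.7 kcal/mol. Among the 96 steps of its class computed alike the median move is -0.9 kcal/mol; between -1.9 kcal/mol and +0.3 kcal/mol lie eight of ten: this step lies inside that span. For a next step of this class computed alike: add the class's median to the barrier at B3LYP/def2-SVP and allow for 1.2 kcal/mol: in eight of ten or more of these steps the sum lay that near the barrier at B3LYP-D3(BJ)/def2-SVP. For this step too the sum came within the allowance: 16.7 kcal/mol, 0.0 kcal/mol from its barrier at B3LYP-D3(BJ)/def2-SVP; without the median added the miss is 0.9 kcal/mol; this step is itself among the 96 steps counted.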